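Problem: for the rearrangement `C=[C:6]=[C:7](N)[CH:3](O)[CH:4]=O>>C=[C:6]([CH:4]=O)/[C:7](N)=[CH:3]\O`, how high is the barrier, and what kind of transition state does the step have, judged by how far the bonds have changed there? For the convention: energies are given in electronic energy at B3LYP-D3/TZVP in the gas phase, unless something else is named, and a barrier is counted from the reactant as the data set optimised it on its own. The energies are the RGD1 data set's own, at B3LYP-D3/TZVP; the set assigned the saddle point to this reaction with a trained classifier and reports no path followed from it at a DFT level; bond orders and charges are ours, at B3LYP-D3(BJ)/def2-SVP on the data set's geometries.

Solution, notes to self. Read the reactant as drawn. C3 is a carbon bearing a hydroxyl group and a hydrogen, and it is bonded to the aldehyde carbon C4 and to C7. C7 bears the amino group and is one end of an allene whose middle carbon is C6. In the product the aldehyde carbon C4 sits on C6, and C3 is an enol carbon double-bonded to C7. So the formyl group changes its attachment: C6-C4 forms and C3-C4 breaks. To keep the valences right, C7-C3 rises to a double bond and C7-C6 drops to a single bond. The terminal methylene on C6 keeps its double bond in both drawings. The atoms involved are C3, C4, C6 and C7, so the reacting atoms close a ring of four at the saddle point.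

Where does C4 sit between its old and its new partner? The calculation gives 1.83 Å for C6-C4 and 1.81 Å for C3-C4 at the transition state.

How much bonding does each of these contacts carry? A definition is needed here: by bond order is meant the Wiberg bond order in the IAO basis, by charge the IAO charge, at B3LYP-D3(BJ)/def2-SVP on the data set's geometries. The calculation gives a C6-C4 bond order of 0.58 at the transition state and a C3-C4 bond order of 0.58. What about the two backbone bonds that swap their character? The saddle point shows a C7-C3 bond order of 1.11 and a C7-C6 bond order of 1.15.

How far has each of the forming and breaking bonds come, as a share of its own change? On that: C6-C4 stands at 54% of its change in bond order, and C3-C4 stands at 39% of its change in bond order. On the average of the pair: the two forming and breaking bonds have made 47% of their change in bond order on average. What kind of transition state is that? By the calculation, this is a central transition state.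

How high is the climb? The calculation gives a barrier of 45.5 kcal/mol in electronic energy at B3LYP-D3/TZVP in the gas phase (above the reactant as the data set optimised it on its own). What does the step return overall? The calculation gives a reaction energy of -14.0 kcal/mol in electronic energy at B3LYP-D3/TZVP in the gas phase (between the molecules of the two sides, each as the data set optimised it on its own). And the way back? For that direction the calculation gives a 59.5 kcal/mol reverse barrier in electronic energy at B3LYP-D3/TZVP in the gas phase (above the product as the data set optimised it on its own).

The answer: a barrier of 45.5 kcal/mol in electronic energy at B3LYP-D3/TZVP in the gas phase (above the reactant as the data set optimised it on its own); a central transition state.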